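How high is the barrier of this step, and how much room do I leave around that number on the next step of its kind?

Begin with what sits on the reacting atoms in `COC(=O)[C:7]#[N+:5][N-:4]C.C[C:1]#[C:6]Br>>COC(=O)[c:7]1[n:5][n:4](C)[c:6](Br)[c:1]1C`: a methyl ester group on C7, a methyl group on N4, a methyl group on C1 and a bromine atom on C6. As drawn, from left to right, this step is a 1,3-dipolar cycloaddition of a nitrile imine to an alkyne.

Take the two molecules in turn. In `C[N-:4][N+:5]#[C:7]C(=O)OC` the reacting part is a chain of three atoms: C7 carries a triple bond to N5, and N5 is singly bonded to N4. As drawn, N5 bears the formal positive charge and N4 the formal negative charge. In `C[C:1]#[C:6]Br` the triple bond C1-C6 joins two carbon atoms, each with one substituent, so neither end bears a hydrogen atom.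

Now the bonds. Two bonds form: C7-C1 joins the ester-bearing carbon of the one molecule to the methyl-bearing carbon of the other, and N4-C6 joins the methylated nitrogen to the bromine-bearing carbon. At the saddle point the reacting atoms C7, N5, N4, C6 and C1 form a ring of five atoms. C7-N5 and C1-C6 are triple bonds as drawn on the left, and neither is triple on the right. No bond breaks, and every atom of both molecules stays in the product.

What is new in the product `COC(=O)c1nn(C)c(Br)c1C` is a five-membered ring of three carbon and two nitrogen atoms, with all four groups still on their atoms.

Counted from the separated molecules: electronic energies, gas phase, geometries from B3LYP-D3(BJ)/def2-SVP throughout. This step's barrier reads 12.1 kcal/mol at M06-2X/def2-TZVP and 9.9 kcal/mol at ωB97M-V/def2-TZVP, a move by -2.2 kcal/mol. Over 103 steps of the class, computed alike, that change has a median of -1.5 kcal/mol; its middle eight tenths run from -2.1 kcal/mol to -1.1 kcal/mol: this step lies under the lower end of that span. A next step of this class computed alike: its barrier at M06-2X/def2-TZVP plus the class's median, give or take 0.6 kcal/mol, is what to expect at ωB97M-V/def2-TZVP: it held in eight of ten or more of these steps. On this step itself 12.1 kcal/mol with the median added gives 10.6 kcal/mol, 0.7 kcal/mol from the 9.9 kcal/mol at ωB97M-V/def2-TZVP: outside that allowance.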